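When `C[N:8]=[N+:4]=[N-:5]` meets `C[C:9](C)=[CH:3]Oc1ccccc1`, two new bonds have to form, each running from an end of the nitrogen chain to a carbon of the double bond. In the chain, N8 carries the methyl group, N4 stands in the middle and N5 is the terminal nitrogen, bonded to nothing else. Of the two carbons, C3 carries one hydrogen and the phenoxy group, while C9 carries two methyl groups. In the drawn products C3-C9 drops to a single bond and N8-N4 drops to a single bond; no bond is drawn as breaking outright. Each nitrogen end can take either carbon, and that choice is the fork. In one pairing N8-C3 forms and N5-C9 forms: `C[N:8]=[N+:4]=[N-:5].C[C:9](C)=[CH:3]Oc1ccccc1>>C[N:8]1[N:4]=[N:5][C:9](C)(C)[C@H:3]1Oc1ccccc1`, the methyl-bearing carbon at terminal nitrogen path, named for C9 and the nitrogen it meets, with `C[N:8]1[N:4]=[N:5][C:9](C)(C)[C@H:3]1Oc1ccccc1` as its product. In the other pairing N8-C9 forms and N5-C3 forms: `C[N:8]=[N+:4]=[N-:5].C[C:9](C)=[CH:3]Oc1ccccc1>>C[N:8]1[N:4]=[N:5][C@@H:3](Oc2ccccc2)[C:9]1(C)C`, the methyl-bearing carbon at substituted nitrogen path, with `C[N:8]1[N:4]=[N:5][C@@H:3](Oc2ccccc2)[C:9]1(C)C` as its product. Both products hold a five-membered ring made of N8, N4, N5, C3 and C9, and they differ in which carbon is bonded to N8. Three questions stand open. How far have the new bonds come at each transition state? Which pairing has the lower barrier, and by how much? Where do the two transition states differ in the charges on the reacting atoms? For the description of these atoms, charges are IAO charges and bond orders are Wiberg bond orders in the IAO basis, at B3LYP-D3(BJ)/def2-SVP.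

Take the methyl-bearing carbon at terminal nitrogen path. Its reacting atoms form a ring of five atoms at the transition state, with N8 paired with C3 and N5 paired with C9. Which of these two new bonds stands at the shorter distance? N8-C3 at the transition state of the methyl-bearing carbon at terminal nitrogen path, 2.24 Å, is longer than N5-C9, 2.04 Å. Now the methyl-bearing carbon at substituted nitrogen path. Its reacting atoms also form a ring of five atoms at the transition state, this time with N8 paired with C9 and N5 paired with C3. Do the two new bonds differ in length here? N8-C9 at the transition state of the methyl-bearing carbon at substituted nitrogen path, 2.18 Å, and N5-C3, 2.16 Å, are about the same. How far along their paths do these saddle points lie? The transition state is early in both paths.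

The next question is the height of the two saddle points. What follows is electronic energy at ωB97M-V/def2-TZVP on geometries from B3LYP-D3(BJ)/def2-SVP in the gas phase, with each barrier counted from the separated molecules, wherever nothing else is named. Both paths leave from the same two molecules. Going from the methyl-bearing carbon at terminal nitrogen path to the methyl-bearing carbon at substituted nitrogen path raises the barrier in electronic energy above the separated molecules at ωB97M-V/def2-TZVP//B3LYP-D3(BJ)/def2-SVP in the gas phase by 1.9 kcal/mol, from 20.9 kcal/mol to 22.8 kcal/mol. In the calculation, the methyl-bearing carbon at terminal nitrogen path is favoured over the methyl-bearing carbon at substituted nitrogen path, of the paths computed. Past the saddle points lie the two drawn products. The reaction energy in electronic energy between the separate, relaxed molecules of the two sides at ωB97M-V/def2-TZVP//B3LYP-D3(BJ)/def2-SVP in the gas phase on the methyl-bearing carbon at substituted nitrogen path, -31.9 kcal/mol, is higher than that on the methyl-bearing carbon at terminal nitrogen path, -35.5 kcal/mol.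

What sets the two transition states apart in charge? The nitrogen that carries the methyl group comes next. The charge on N8 at the transition state of the methyl-bearing carbon at terminal nitrogen path, -0.25 e, is more negative than that at the transition state of the methyl-bearing carbon at substituted nitrogen path, -0.21 e. At the terminal nitrogen of the chain, the charge on N5 at the transition state of the methyl-bearing carbon at terminal nitrogen path, -0.20 e, and that at the transition state of the methyl-bearing carbon at substituted nitrogen path, -0.21 e, are about the same. The carbons remain. The two carbons show a charge of 0.08 e on C3 at the transition state of the methyl-bearing carbon at terminal nitrogen path and a charge of 0.02 e on C9. The same two carbons in the other pairing show a charge of 0.03 e on C3 at the transition state of the methyl-bearing carbon at substituted nitrogen path and a charge of 0.05 e on C9. One further comparison of the barriers remains. The barrier in electronic energy above the separated molecules at B3LYP-D3(BJ)/def2-SVP in the gas phase on the methyl-bearing carbon at terminal nitrogen path, 14.1 kcal/mol, is lower than that on the methyl-bearing carbon at substituted nitrogen path, 16.0 kcal/mol.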